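What sits on and next to the reacting atoms can be read off the reaction as drawn: `CSC(=S)O[C@H](C)[CH2:7][CH2:3][O:2][C:5](C)=[O:9]>>CSC(=S)O[C@H](C)[CH:7]=[CH2:3].C[C:5](=[O:2])[OH:9]`. As drawn, from left to right, this step is an ester pyrolysis (syn elimination of an acid from a carboxylic or carbonic ester).

What is the reactant? It is one molecule, `CSC(=S)O[C@H](C)[CH2:7][CH2:3][O:2][C:5](C)=[O:9]`, built on a four-carbon chain. The acetate group sits at one end of that chain, on C3, and a methyl xanthate group sits on the third carbon along.

What does each reacting carbon bear? C5 is the carbonyl carbon of the acetate: it holds a methyl group, the carbonyl oxygen O9 and the ester oxygen O2. O2 joins C5 to C3. C3 is a methylene carbon, with two hydrogens, O2 and C7 around it. C7 is a methylene carbon as well, with H7, a second hydrogen, C3 and the stereocentre of the chain around it.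

What stands next to C7? The stereocentre holds a methyl group, a hydrogen and the oxygen of the xanthate group. Beyond that oxygen comes a thiocarbonyl carbon, which also holds a sulfur bearing a methyl group. The bonds of the stereocentre and of the xanthate group stand outside the set of bonds that change.

Which bonds change? H7 passes from carbon to oxygen: H7-C7 breaks and H7-O9 forms. C3-O2 breaks, and that parts the acetate from the chain. C7-C3 rises to a double bond. Within the acetate, O2-C5 rises to a double bond and C5-O9 drops to a single bond.

What comes out? Two molecules leave the step. One is `[CH2:3]=[CH:7][C@@H](C)OC(=S)SC`, in which C7 and C3 form a terminal alkene on the stereocentre and the xanthate group is still in place. The other is acetic acid, `C[C:5](=[O:2])[OH:9]`. In it, O2 is now the carbonyl oxygen and O9 is the hydroxyl oxygen, bearing the former H7.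

How are the reacting atoms linked at the saddle point? They form a ring of six atoms there. Going round it, one meets C7, C3, O2, C5, O9 and H7, and H7 links back to C7.

How far a bond has come means the share that it has made of its change in Wiberg bond order between the path's two ends; energies are electronic, at B3LYP-D3(BJ)/def2-SVP, in the gas phase, counted from the minimum at the reactant end of the path. This step's barrier is 47.0 kcal/mol and its reaction energy +12.8 kcal/mol. At the saddle point H7-O9 measures 1.23 Å (bond order 0.42), H7-C7 measures 1.38 Å (bond order 0.41) and C3-O2 measures 1.88 Å (bond order 0.46).

On the mean the three forming and breaking bonds have come 53% of their way at the saddle point; the 208 steps of its class computed alike show a median of 53%, eight of ten between 50% and 55%: this step lies inside that span. Of these steps the half with a reaction energy of +8.8 kcal/mol or under has its saddle points at a median of 52%, the other half at 53%: within a point of each other: in this class the two halves do not part; this step is of the more uphill half. Beside two other classes computed alike, from the most downhill on, each with its median reaction energy and the median of how far the bonds have come at its saddle points: an oxidation of a sulfide or thiophene at sulfur by a peracid, 78 steps: -41.9 kcal/mol, 26%; a 1,3-dipolar cycloaddition of a diazo compound to an alkene, 675 steps: -23.3 kcal/mol, 34%; this step's class, 208 steps: +8.8 kcal/mol, 53%. A next step of this step's class has 3 points to allow for around the class's median: eight of ten or more of its steps keep within that. At the more reliable ωB97M-V/def2-TZVP the median reaction energy for the oxidation of a sulfide or thiophene at sulfur by a peracid would be about -52 kcal/mol in place of -41.9 kcal/mol. At ωB97M-V/def2-TZVP the median reaction energy for the 1,3-dipolar cycloaddition of a diazo compound to an alkene would be about -31 kcal/mol in place of -23.3 kcal/mol.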